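What stands at the reacting atoms in the reaction as drawn, `C[Se@:1](=[O:7])[C@@:5]1(C2CC2)CCCC[CH2:2]1>>C[Se:1][OH:7].C1CC[CH:2]=[C:5](C2CC2)C1`? C5 carries a cyclopropyl group and Se1, and its ring neighbour C2 is a methylene carbon bearing H2. Se1 carries a methyl group and is doubly bonded to O7, and it is drawn as a stereocentre.

As drawn, from left to right, this step is a selenoxide syn elimination.

What are the molecules on each side? The left side is one molecule, built on a six-membered carbon ring. The right side holds two molecules. One is a cyclohexene with the cyclopropyl group on a carbon of its double bond. The other is a small selenium compound, methaneselenenic acid, with a methyl group and a hydroxyl group on selenium.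

Which bonds are new, and which are gone? H2-O7 is new on the product side, and H2-C2 and C5-Se1 are gone. H2 passes from C2 to O7. C2-C5 rises to a double bond, and Se1-O7 drops to a single bond.

What do the reacting atoms carry on the product side? C2 bears one hydrogen, and C5 bears none. Se1 has two neighbours, the methyl carbon and O7, and it is no longer a stereocentre.

Reaction energies are differences between the separate, relaxed molecules of the two sides; one set of geometries, optimised at B3LYP-D3(BJ)/def2-SVP, serves both levels; all energies are electronic energies in the gas phase. This step's reaction energy is -2.4 kcal/mol at M06-2X/def2-TZVP and -1.2 kcal/mol at ωB97M-V/def2-TZVP; that is a shift of +1.2 kcal/mol. Within the class, over 99 counted steps, the median shift is +1.0 kcal/mol, with eight of ten between +0.6 kcal/mol and +1.4 kcal/mol; this step is among those counted and lies inside that span. With a further step of this class in hand, the reaction energy at ωB97M-V/def2-TZVP is estimated as the one at M06-2X/def2-TZVP plus 1.0 kcal/mol, allowing 0.4 kcal/mol, as far as that span reaches from the median; such a margin covers the move from one level to the other and says nothing of the error left at the second. Worked on this step, -2.4 kcal/mol plus 1.0 kcal/mol makes -1.4 kcal/mol, where ωB97M-V/def2-TZVP gives -1.2 kcal/mol, 0.2 kcal/mol away, inside the margin.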